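In `FC(F)(F)c1cccc[n:1]1.CC(C)[C:8](=[O:6])[O:7][OH:2]>>FC(F)(F)c1cccc[n+:1]1[O-:2].CC(C)[C:8]([OH:6])=[O:7]` the bonds to be made are N1-O2 and H2-O6, and the bonds to be broken are O2-H2 and O2-O7. As drawn, from left to right, this step is an oxidation of a pyridine at nitrogen to its N-oxide by a peracid. The pyridine `FC(F)(F)c1cccc[n:1]1` is a six-membered ring with one nitrogen atom, N1, which carries no hydrogen and no substituent; a trifluoromethyl group stands on one of the two ring carbons bonded to N1. The peracid `CC(C)[C:8](=[O:6])[O:7][OH:2]` has an isopropyl group on its carbonyl carbon C8. C8 bears O6 by a double bond and O7 by a single bond, and from O7 the chain runs on to O2 and ends at H2. O2 is the outer oxygen of the peroxide unit, bonded to O7 and H2 and to nothing else. In the step O2 passes to N1: O2-O7 breaks and N1-O2 forms. That oxygen arrives bare, as O2-H2 breaks and H2 is taken up by O6, the carbonyl oxygen of the same molecule. At C8 the two oxygens exchange roles: C8-O6 drops to a single bond and O7-C8 rises to a double bond. What is new in `[O-:2][n+:1]1ccccc1C(F)(F)F` is the N1-O2 bond, with a formal positive charge on N1 and a formal negative charge on O2. What is new in `CC(C)[C:8](=[O:7])[OH:6]` is a carboxylic acid group, in which O6 bears the former H2 and O7 is the carbonyl oxygen. Electronic energies in the gas phase, barriers from the separated molecules; both levels on geometries from B3LYP-D3(BJ)/def2-SVP. Between M06-2X/def2-TZVP and ωB97M-V/def2-TZVP this step's barrier moves by -3.7 kcal/mol: from 31.7 kcal/mol to 28.0 kcal/mol. Its class, 58 steps computed alike, has a median of -3.8 kcal/mol for that change, with eight of ten from -4.0 kcal/mol to -3.6 kcal/mol: this step lies inside that span. Take the barrier at M06-2X/def2-TZVP of a next step computed alike and add the median of its class; the barrier at ωB97M-V/def2-TZVP should lie within 0.2 kcal/mol of that: the sum lay that near in eight of ten or more of the steps counted. By themselves this step's two barriers differ by 3.7 kcal/mol; adding the median gives 27.9 kcal/mol and leaves 0.1 kcal/mol: within the allowance. The 58 steps counted do not include this step.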